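Visible to the forecaster: the structures, the bonds that change, the level and the medium; hidden from it: every number of the calculation. Partner A is `C=[CH2:5]`, which bears H5 and C5, and partner B is `[H]/[N:9]=[CH:8]/[C:3](C)=[C:7]=[NH:4]`, which bears C3, N4, C7, C8 and N9. Reading the drawn structures first. C7 stands between C3 and N4 with a double bond to each, and N9 is double-bonded to C8, which is attached to C3. Two bonds form, C7-C5 and N9-H5, and C5-H5 breaks. N9-C8 drops to a single bond, C3-C8 rises to a double bond and C7-C3 drops to a single bond. At the transition state six of the named atoms form a ring: H5, C5, C7, C3, C8 and N9.

The forecaster pictured a single group transfer of the ene type. It reasoned that partner A would be a poor hydrogen donor, with a strong vinylic bond to give up. The forecaster argued that C7 should be highly electrophilic and that the collapse of the cumulated bonds should help. N9 was expected to be a good hydrogen acceptor once the electrons had been pushed through C3 and C8. The barrier should then come from balancing these two sides. For the geometry the forecaster assumed an asynchronous transfer. The carbon-carbon bond should be the advanced one, with the hydrogen expected roughly midway between C5 and N9. The forecaster reasoned that the cost on the side of partner A and the gain from consuming the cumulated bonds would offset each other. The forecaster concluded that the transition state would be central.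

Now the calculation, energies first. What follows is electronic energy at M06-2X/def2-TZVP on geometries from B3LYP-D3(BJ)/def2-SVP in the gas phase wherever nothing else is named, with each barrier counted from the complex of the two partners. Starting from the separated molecules, the step needs a 28.6 kcal/mol barrier in electronic energy above the separated molecules at B3LYP-D3(BJ)/def2-SVP in the gas phase. Starting from the complex, it needs a 38.9 kcal/mol barrier in electronic energy above the complex of the two partners at M06-2X/def2-TZVP//B3LYP-D3(BJ)/def2-SVP in the gas phase. The blind forecast of 38.0 kcal/mol for the barrier in electronic energy above the complex of the two partners at M06-2X/def2-TZVP//B3LYP-D3(BJ)/def2-SVP in the gas phase lies 0.9 kcal/mol under the calculated value and counts as a hit. The step as a whole comes out at a -28.4 kcal/mol reaction energy in electronic energy between the minima at the two ends of the path at M06-2X/def2-TZVP//B3LYP-D3(BJ)/def2-SVP in the gas phase.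

What does it cost to reshape the two molecules? The electronic distortion energy of partner B at B3LYP-D3(BJ)/def2-SVP in the gas phase, 25.2 kcal/mol, is larger than that of partner A, 15.9 kcal/mol. Then the partners answer with an electronic interaction energy of -12.6 kcal/mol between the two distorted partners at the transition state at B3LYP-D3(BJ)/def2-SVP in the gas phase.

On to the saddle point itself, which has a single imaginary frequency of 982i cm-1. The path has a single stage. Along the path C5-H5 and N9-H5 change together. Bond orders are Wiberg bond orders in the IAO basis and charges are IAO charges, at B3LYP-D3(BJ)/def2-SVP. Partner A has given up 0.07 e of charge at the transition state, and partner B has taken up 0.07 e of charge at the transition state.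

Next, the new carbon-carbon bond. The optimised structure has C7-C5 at 1.98 Å at the transition state. The forecast of 2.15 Å for C7-C5 is 0.17 Å longer than the calculated value. Next comes C7-C5 at 1.49 Å at the product end of the path.

On the nitrogen side, the optimised structure has N9-H5 at 1.46 Å at the transition state. The forecast of 1.35 Å for N9-H5 is 0.11 Å shorter than the calculated value. The finished bond comes to N9-H5 at 1.01 Å at the product end of the path.

The breaking bond starts from C5-H5 at 1.10 Å at the reactant end of the path and comes to C5-H5 at 1.24 Å at the transition state.

For the bond orders, the three bonds that form or break show C7-C5 with a bond order of 0.44, N9-H5 with a bond order of 0.31 and C5-H5 with a bond order of 0.58. Along the chain of partner B stand N9-C8 with a bond order of 1.58, C3-C8 with a bond order of 1.32 and C7-C3 with a bond order of 1.34. Beyond the ring lies C7-N4 with a bond order of 1.98.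

How far have the three bonds come? C7-C5 has made 43% of its change in bond order. N9-H5 has made 33% of its change in bond order. C5-H5 has made 38% of its change in bond order. On average the three forming and breaking bonds stand at 38% of their change in bond order. The blind forecast that the transition state would be central does not hold: this is an early transition state.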